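`[CH2:4]=[N+:1]=[N-:8].C[C:7](C1CC1)=[CH2:3]`

One position changes in this set: the group on C7 of the alkene. Twelve groups are tried there: cyclopropyl, acetamido, hydroxymethyl, methylthio, methoxymethyl, formyl, methoxy, isopropyl, acetyl(methyl)amino, ethoxy, methylsulfonyl and nitro. Everything else stays put. Each alkene keeps a methyl group on C7 and a bare methylene end, C3, and each meets the same partner, `C=[N+]=[N-]`. Drawn out for the cyclopropyl case, the reaction is `[CH2:4]=[N+:1]=[N-:8].C[C:7](C1CC1)=[CH2:3]>>C[C@:7]1(C2CC2)[N:8]=[N:1][CH2:4][CH2:3]1`.

In that scheme, two bonds form: C4-C3 and N8-C7. C4-N1 drops to a single bond, and C3-C7 drops to a single bond. The reacting atoms C4, N1, N8, C7 and C3 make a ring of five atoms at the transition state. The varied group sits directly on one of those reacting atoms: C7 is the carbon that takes up N8, and its neighbour C3 takes up C4.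

Sorted by the atom that ties the group to C7, the twelve fall into four sets. Cyclopropyl, hydroxymethyl, methoxymethyl, isopropyl and formyl attach through carbon; acetamido, acetyl(methyl)amino and nitro through nitrogen; methoxy and ethoxy through oxygen; methylthio and methylsulfonyl through sulfur. Within the nitrogen set, acetamido and acetyl(methyl)amino differ by one methyl group on nitrogen, and the oxygen pair differs by one carbon in the chain.

Anyone planning to make these rings has two questions. How high is the barrier for each group, and what else at the transition state goes along with it?

For every energy from here on, barriers are counted from the separated molecules; unless something else is named they are given in electronic energy, in the gas phase, at ωB97M-V/def2-TZVP//B3LYP-D3(BJ)/def2-SVP. Start with the oxygen set: the highest barriers in electronic energy above the separated molecules at ωB97M-V/def2-TZVP//B3LYP-D3(BJ)/def2-SVP in the gas phase in the series are about the same: 23.6 kcal/mol for the methoxy member and 23.5 kcal/mol for the ethoxy member. Turn to the nitro group on C7: the lowest barrier in electronic energy above the separated molecules at ωB97M-V/def2-TZVP//B3LYP-D3(BJ)/def2-SVP in the gas phase in the series is 9.4 kcal/mol, for the nitro member. The sulfur set brings an 11.8 kcal/mol barrier in electronic energy above the separated molecules at ωB97M-V/def2-TZVP//B3LYP-D3(BJ)/def2-SVP in the gas phase for the methylsulfonyl member. Its partner methylthio goes beside hydroxymethyl, and the barrier in electronic energy above the separated molecules at ωB97M-V/def2-TZVP//B3LYP-D3(BJ)/def2-SVP in the gas phase for the hydroxymethyl member, 17.3 kcal/mol, and that for the methylthio member, 16.6 kcal/mol, are about the same. Formyl goes beside methoxymethyl: the barrier in electronic energy above the separated molecules at ωB97M-V/def2-TZVP//B3LYP-D3(BJ)/def2-SVP in the gas phase for the formyl member, 12.3 kcal/mol, is lower than that for the methoxymethyl member, 17.0 kcal/mol. Isopropyl meets acetyl(methyl)amino in the next comparison, where the barrier in electronic energy above the separated molecules at ωB97M-V/def2-TZVP//B3LYP-D3(BJ)/def2-SVP in the gas phase for the isopropyl member, 17.4 kcal/mol, and that for the acetyl(methyl)amino member, 17.8 kcal/mol, are about the same. That leaves two groups, and the barrier in electronic energy above the separated molecules at ωB97M-V/def2-TZVP//B3LYP-D3(BJ)/def2-SVP in the gas phase for the cyclopropyl member, 17.6 kcal/mol, is higher than that for the acetamido member, 15.8 kcal/mol.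

How far have the new bonds come at the top of the climb? Here, by bond order is meant the Wiberg bond order in the IAO basis, at B3LYP-D3(BJ)/def2-SVP. The transition state is early in all twelve members. Two groups deserve a second look. Take nitro: C4-C3 has made 39% of its change in bond order at the transition state of the nitro member, and N8-C7 has made 20% of its change in bond order. At the transition state of the nitro member, N8-C7 is less advanced than C4-C3. Now formyl: C4-C3 has made 39% of its change in bond order at the transition state of the formyl member, and N8-C7 has made 18% of its change in bond order. C4-C3 is further along than N8-C7 at the transition state of the formyl member.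

Now the geometry, and the bond to measure is C4-C3. Among the carbon-bound groups, the optimised structures have a C4-C3 distance of 2.24 Å at the transition state of the cyclopropyl member, a C4-C3 distance of 2.24 Å at the transition state of the hydroxymethyl member and a C4-C3 distance of 2.23 Å at the transition state of the methoxymethyl member. The remaining two of that set give a C4-C3 distance of 2.25 Å at the transition state of the isopropyl member and a C4-C3 distance of 2.15 Å at the transition state of the formyl member. The nitrogen set comes with a C4-C3 distance of 2.19 Å at the transition state of the acetamido member, a C4-C3 distance of 2.18 Å at the transition state of the acetyl(methyl)amino member and a C4-C3 distance of 2.15 Å at the transition state of the nitro member. Oxygen on C7 brings a C4-C3 distance of 2.21 Å at the transition state of the methoxy member and a C4-C3 distance of 2.21 Å at the transition state of the ethoxy member. Sulfur on C7 brings a C4-C3 distance of 2.20 Å at the transition state of the methylthio member and a C4-C3 distance of 2.20 Å at the transition state of the methylsulfonyl member.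

Does the C4-C3 distance at the transition state go along with the barrier?

Among the twelve members, in twenty-four of the twenty-six pairs that differ in both, the lower barrier in electronic energy above the separated molecules at ωB97M-V/def2-TZVP//B3LYP-D3(BJ)/def2-SVP in the gas phase goes with the shorter C4-C3 distance at the transition state, in the other two with the longer; in twenty-three further pairs the barrier differs though that distance does not.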